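`CC(C)C[C@@:7]1(C)[CH:8]=[CH:3][CH2:5][S:1]1(=O)=O>>CC(C)C/[C:7](C)=[CH:8]/[CH:3]=[CH2:5].O=[S:1]=O`

`C[C@@:7]1(c2ccc(Cl)cc2)[CH:8]=[CH:3][CH2:5][S:1]1(=O)=O>>C/[C:7](c1ccc(Cl)cc1)=[CH:8]\[CH:3]=[CH2:5].O=[S:1]=O`

The two reactions shown share their class: either one, taken from left to right as drawn, is a cheletropic loss of sulfur dioxide from a 3-sulfolene to a diene.

In both reactions the left-hand side is one molecule and the right-hand side is two. The left-hand molecule is a five-membered ring of four carbon atoms and one sulfur atom, and the sulfur atom carries two oxygen atoms. The ring runs from S1 through C7, C8, C3 and C5 back to S1, with the double bond between C8 and C3. The right-hand side holds sulfur dioxide, made up of S1 and its two oxygen atoms, and an open-chain diene with the carbon sequence C7, C8, C3, C5. C7-S1 and C5-S1 break, and the ring is gone. In the carbon chain, C7-C8 rises to a double bond, C3-C5 rises to a double bond, and C8-C3 drops to a single bond.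

The one group that differs stands on C7, an atom whose bonds change, on both sides of each reaction. The isobutyl member has an isobutyl group there, attached through its methylene carbon. The 4-chlorophenyl member has a 4-chlorophenyl group there, attached through a carbon of the benzene ring, with the chlorine atom at the ring position opposite that carbon. On the left-hand side, C7 is the ring carbon bonded to S1 and C8; on the right-hand side, it is the end of the diene that is doubly bonded to C8.

The same structures, those optimised at B3LYP-D3(BJ)/def2-SVP, are used at both levels; both reaction energies are defined alike: the difference between the separate, relaxed molecules of the two sides, with the left-hand side subtracted; lower means more negative or less positive, and a lower member is named only where the two differ by more than 1.0 kcal/mol; only the level changes; the reaction energies stay electronic and in the gas phase.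

The isobutyl member's reaction energy at B3LYP-D3(BJ)/def2-SVP amounts to 9.6 kcal/mol, the 4-chlorophenyl member's to 6.1 kcal/mol: the 4-chlorophenyl member is lower in reaction energy by 3.5 kcal/mol.

For the reaction energy at ωB97M-V/def2-TZVP the calculation returns 15.9 kcal/mol for the isobutyl member and 14.3 kcal/mol for the 4-chlorophenyl member: the 4-chlorophenyl member is lower in reaction energy by 1.6 kcal/mol.

The 4-chlorophenyl member's reaction energy less the isobutyl member's equals the energy of an exchange on paper, in which the 4-chlorophenyl member's reaction runs forwards and the isobutyl member's backwards.

On going from B3LYP-D3(BJ)/def2-SVP to ωB97M-V/def2-TZVP the reaction energy of the isobutyl member shifts by +6.3 kcal/mol, the one of the 4-chlorophenyl member by +8.2 kcal/mol; the difference was -3.5 kcal/mol and becomes -1.6 kcal/mol: a change of 1.9 kcal/mol.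

For this class the count runs over 397 pairs, which draw on 293 reactions: this change of level shifts a reaction energy by 9.1 kcal/mol and the difference within a pair by 0.7 kcal/mol, median sizes; in eight pairs out of ten the difference changes by at most 1.5 kcal/mol; of 300 pairs with a lower member at B3LYP-D3(BJ)/def2-SVP, that member is still the lower at ωB97M-V/def2-TZVP in 269, the other one in none, and the call is too close in 31; that count includes this pair.

For a pair of the class that was not counted, take the difference as it stands at B3LYP-D3(BJ)/def2-SVP and use that value at ωB97M-V/def2-TZVP: eight pairs out of ten stay within 1.5 kcal/mol; the ranking is kept in 269 of 300 ranked pairs; single reaction energies are shifted at least twice as much, 9.1 kcal/mol against 0.7 kcal/mol in the median; whether either level is right in itself, these counts do not say.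

For this pair the rule is off by 1.9 kcal/mol, a miss outside the 1.5 kcal/mol that covers eight pairs in ten; at B3LYP-D3(BJ)/def2-SVP as at ωB97M-V/def2-TZVP, the lower reaction energy belongs to the 4-chlorophenyl member.

How often such an estimate holds was counted on some computed cases of the class; for further cases it may hold less often.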